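Which bonds change in the step `[H]/[N:3]=[C:2](C)\[C:4](C)=[CH:8]/C>>C[C:2]1=[C:4](C)[C@@H:8](C)[NH:3]1`, and what is its barrier? As drawn, N3 carries one hydrogen, C2 and C4 each carry a methyl group, and C8, at the other end of the chain, carries a methyl group and one hydrogen. What changes in this step is this: a carbon-nitrogen bond forms, a carbon-carbon single bond becomes a double bond, a carbon-carbon double bond becomes a single bond and a carbon-nitrogen double bond becomes a single bond; the class of this step holds steps that start from one molecule, taken from a public data set and computed anew, that share one pattern of such changes with it. In the steps of one class the same bonds change and the same ones share an atom; the members have at most 9 non-hydrogen atoms. The reactant is an open-chain azadiene: N3 is double-bonded to C2, C2 is joined by a single bond to C4, and C4 is double-bonded to C8. The two ends of this chain, N3 and C8, are the atoms that meet. C8-N3 forms, and it is the one bond that forms in the step. C4-C8 drops to a single bond, C2-N3 drops to a single bond, and C2-C4 rises to a double bond. At the saddle point the reacting atoms N3, C2, C4 and C8 form a ring of four atoms. What is new in the product is a four-membered ring of one nitrogen and three carbons, with its double bond between C2 and C4; N3 now bears two ring bonds and its hydrogen, and C8 is a drawn stereocentre with bonds to C4, N3, its methyl group and its hydrogen. Measured from the minimum at the reactant end of the path, the two barriers share one level, B3LYP-D3(BJ)/def2-SVP in the gas phase, which also gave geometries and harmonic frequencies; in this class one molecule passes through the saddle point. The zero-point energy is the vibrational energy left at absolute zero; the saddle point's share less the starting point's is added to the electronic barrier. -1.6 kcal/mol: that is the correction of this step, whose barrier is 55.9 kcal/mol in electronic energy and 54.3 kcal/mol with zero-point energy. 212 of this class's steps give a median correction of -1.3 kcal/mol; their middle four fifths span -2.0 kcal/mol to -0.8 kcal/mol; the step told here lies inside that range. For a further step of the class: its electronic barrier less 1.3 kcal/mol, margin 0.7 kcal/mol: enough in at least four of five counted steps. What the median correction gives here, 54.6 kcal/mol, misses the computed 54.3 kcal/mol by 0.3 kcal/mol: inside the margin.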